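Drawn as `COC(=O)C[C:9]#[N+:1][CH-:7]/[C:4](C)=[N:8]/C1CC1>>COC(=O)C[c:9]1[n:1][cH:7][c:4](C)[n:8]1C1CC1`, the step has one bond to make, C9-N8, and none to break. The chain runs C9, N1, C7, C4, N8, so its two ends join. The product carries a five-membered ring. As drawn, from left to right, this step is a ring closure of a C-imidoyl nitrile ylide to an imidazole. Among the bonds present on both sides, the computed order of C7-C4 goes up, while those of C9-N1 and C4-N8 go down.

A sceptic asks what a quoted barrier actually refers to. How high is the saddle point between these two structures? Does its height hang on the kind of energy? Does it move with the level of theory or the medium?

The terms of the count have to come before any figure: here the level is ωB97M-V/def2-TZVP//B3LYP-D3(BJ)/def2-SVP in the gas phase, energies are told in electronic energy and a barrier is measured from the reactant at its lowest located minimum, save where something else is named. On these terms the reactant faces a 0.6 kcal/mol barrier at ωB97M-V/def2-TZVP//B3LYP-D3(BJ)/def2-SVP in the gas phase, in electronic energy, above the reactant at its lowest located minimum.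

What happens once zero-point energy enters? The calculation puts the step at a 0.4 kcal/mol barrier at ωB97M-V/def2-TZVP//B3LYP-D3(BJ)/def2-SVP in the gas phase, in electronic energy with zero-point energy, above the reactant at its lowest located minimum. The next question concerns enthalpy, and the answer is a 0.0 kcal/mol barrier at ωB97M-V/def2-TZVP//B3LYP-D3(BJ)/def2-SVP in the gas phase, in enthalpy, above the reactant at its lowest located minimum. Does that swap count for much at the level of the geometry? The barrier, counted from the reactant at its lowest located minimum, moves by 0.6 kcal/mol when enthalpy takes the place of electronic energy at B3LYP-D3(BJ)/def2-SVP in the gas phase: the two values count as about the same.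

Free energy comes next, with a 0.9 kcal/mol barrier at ωB97M-V/def2-TZVP//B3LYP-D3(BJ)/def2-SVP in the gas phase, in free energy (harmonic, 1 atm), above the reactant at its lowest located minimum. The treatment of low modes after Grimme gives each vibration an entropy between that of a harmonic oscillator and that of a free rotor, closer to the rotor the softer the vibration, while zero-point energy and enthalpy stay harmonic. With that treatment the step shows a 0.8 kcal/mol barrier at ωB97M-V/def2-TZVP//B3LYP-D3(BJ)/def2-SVP in the gas phase, in free energy (low modes after Grimme, 1 atm), above the reactant at its lowest located minimum. What does the standard state contribute? The harmonic treatment gives a 0.9 kcal/mol barrier at ωB97M-V/def2-TZVP//B3LYP-D3(BJ)/def2-SVP in the gas phase, in free energy (harmonic, 1 M), above the reactant at its lowest located minimum. The treatment of low modes gives a 0.8 kcal/mol barrier at ωB97M-V/def2-TZVP//B3LYP-D3(BJ)/def2-SVP in the gas phase, in free energy (low modes after Grimme, 1 M), above the reactant at its lowest located minimum.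

Now the method has to be tested, with the geometries held fixed. One set of structures, the saddle point and the minima on both sides as optimised at B3LYP-D3(BJ)/def2-SVP, gives a barrier in electronic energy above the reactant at its lowest located minimum in the gas phase of 1.1 kcal/mol at B3LYP-D3(BJ)/def2-SVP, 1.9 kcal/mol at M06-2X/6-311+G(d,p), 0.9 kcal/mol at PBE0-D3(BJ)/def2-TZVP, 1.1 kcal/mol at ωB97X-D/6-311+G(d,p) and 0.6 kcal/mol at ωB97M-V/def2-TZVP. How far does each value stand from the reference? To begin with, with B3LYP-D3(BJ)/def2-SVP as the reference, M06-2X/6-311+G(d,p)//B3LYP-D3(BJ)/def2-SVP moves the barrier, counted from the reactant at its lowest located minimum, by no more than 0.8 kcal/mol, in electronic energy in the gas phase: the two values count as about the same. Then, with B3LYP-D3(BJ)/def2-SVP as the reference, PBE0-D3(BJ)/def2-TZVP//B3LYP-D3(BJ)/def2-SVP moves the barrier, counted from the reactant at its lowest located minimum, by no more than 0.2 kcal/mol, in electronic energy in the gas phase: the two values count as about the same. For the remaining comparison, from B3LYP-D3(BJ)/def2-SVP to ωB97X-D/6-311+G(d,p)//B3LYP-D3(BJ)/def2-SVP the barrier, counted from the reactant at its lowest located minimum, moves by 0.0 kcal/mol: the two values count as about the same; both barriers are in electronic energy in the gas phase.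

Does a surrounding continuum change the answer? One test is this: going from the gas phase to a conductor-like polarizable continuum model of acetonitrile at B3LYP-D3(BJ)/def2-SVP, in electronic energy, moves the barrier, counted from the reactant at its lowest located minimum, by 0.1 kcal/mol: the two values count as about the same. A second test is this: going from the gas phase to the SMD (solvation model based on density) continuum model of acetonitrile at B3LYP-D3(BJ)/def2-SVP, in electronic energy, moves the barrier, counted from the reactant at its lowest located minimum, by 0.0 kcal/mol: the two values count as about the same. Turning to the other solvent, going from the gas phase to a conductor-like polarizable continuum model of toluene at B3LYP-D3(BJ)/def2-SVP, in electronic energy, moves the barrier, counted from the reactant at its lowest located minimum, by 0.0 kcal/mol: the two values count as about the same. The final test is this: going from the gas phase to the SMD (solvation model based on density) continuum model of toluene at B3LYP-D3(BJ)/def2-SVP, in electronic energy, moves the barrier, counted from the reactant at its lowest located minimum, by 0.0 kcal/mol: the two values count as about the same.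

Where does the step lead? The calculation finds a -58.6 kcal/mol reaction energy at B3LYP-D3(BJ)/def2-SVP in the gas phase, in electronic energy, between the minima at the two ends of the path. The step ends with a -66.3 kcal/mol reaction energy at ωB97M-V/def2-TZVP//B3LYP-D3(BJ)/def2-SVP in the gas phase, in electronic energy, between the minima at the two ends of the path.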